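This case opens with the frontier orbitals of two molecules: partner A is `FC(F)[c:7]1nc[cH:9][n:3][n:2]1`, which bears N2, N3, C7 and C9, and partner B is `[CH:1]#[C:4]c1ccc(OC)cc1`, which bears C1 and C4. The calculation places the HOMO of partner A at -7.0 eV at B3LYP-D3(BJ)/def2-SVP and the LUMO of partner A at -2.6 eV at B3LYP-D3(BJ)/def2-SVP. Beside these stand the HOMO of partner B at -6.0 eV at B3LYP-D3(BJ)/def2-SVP and the LUMO of partner B at -0.7 eV at B3LYP-D3(BJ)/def2-SVP. Two pairings of an occupied with an empty orbital are possible across the two molecules. Which of them is the narrower? The gap from the HOMO of partner B to the LUMO of partner A at B3LYP-D3(BJ)/def2-SVP, 3.3 eV, is smaller than the gap from the HOMO of partner A to the LUMO of partner B at B3LYP-D3(BJ)/def2-SVP, 6.2 eV. The step in which these orbitals meet is drawn as `FC(F)[c:7]1nc[cH:9][n:3][n:2]1.COc1ccc([C:4]#[CH:1])cc1>>COc1ccc(-[c:4]2[cH:9]cn[c:7](C(F)F)[cH:1]2)cc1.[N:3]#[N:2]`. The step drawn here, read from left to right, is a Diels-Alder reaction of a triazine or pyridazine with an alkyne in which dinitrogen leaves in the same kinetic step. From the saddle point the path followed at this level leads down to the aromatic ring and dinitrogen and passes the bicyclic adduct's geometry without stopping at a minimum.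

Read from the drawing, two bonds form, C7-C1 and C9-C4, and two break, C7-N2 and N3-C9. N2 and N3 leave as dinitrogen, C1 and C4 take their place, and a new six-membered ring closes with one nitrogen in it. C7 bears the difluoromethyl group, and C9 carries a hydrogen. C1 also carries a hydrogen, whereas C4 bears the methoxy-substituted benzene ring. The two reacting ends of each partner therefore differ. Does that difference show in the new bonds? Have the ring bonds begun to give way at the saddle point? For this discussion, by bond order is meant the Wiberg bond order in the IAO basis, by charge the IAO charge, at B3LYP-D3(BJ)/def2-SVP.

The saddle point shows C7-C1 at 2.01 Å and C9-C4 at 2.40 Å and C7-N2 at 1.39 Å and N3-C9 at 1.37 Å at the transition state. Partner A has C7-N2 measuring 1.33 Å at the reactant end of the path and N3-C9 measuring 1.33 Å. In bond order, C7-C1 has made 30% of its change in bond order at the transition state, and C9-C4 has made 17% of its change in bond order. For the ring bonds, C7-N2 has made 18% of its change in bond order, and N3-C9 has made 11% of its change in bond order. As for the sequence along the path, along the path C7-C1 changes before C7-N2, and along the path C7-C1 changes before N3-C9. What of C1-C4, the triple bond of the drawing, and N2-N3, the link that ends in dinitrogen? The optimised structure has a bond order of 2.40 for C1-C4 at the transition state and a bond order of 1.59 for N2-N3.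

Where between reactant and product does this point lie? The four forming and breaking bonds have made 19% of their change in bond order on average, and this is an early transition state. What form does the path take? The path runs in two stages through a single transition state, with no minimum between them, and the calculation assigns a synchronicity of 0.81 at the transition state.

Which partner gives electrons on the way to the saddle point? Partner B has given up 0.13 e of charge at the transition state, and partner A has taken up 0.13 e of charge at the transition state.

What does it cost to bend each partner into shape, and how high is the climb? Energies enter at this point, and here the level is ωB97M-V/def2-TZVP//B3LYP-D3(BJ)/def2-SVP in the gas phase, energies are told in free energy (harmonic, 1 atm) and a barrier is measured from the complex of the two partners, save where something else is named. For the bending, the electronic distortion energy of partner A at B3LYP-D3(BJ)/def2-SVP in the gas phase, 23.9 kcal/mol, is larger than that of partner B, 11.3 kcal/mol. Set against the attraction of the two partners, the 23.9 kcal/mol of electronic energy to distort partner A, the 11.3 kcal/mol of electronic energy to distort partner B and the electronic interaction energy of -19.3 kcal/mol between them add up to the barrier of 15.9 kcal/mol in electronic energy above the separated molecules at B3LYP-D3(BJ)/def2-SVP in the gas phase. From the complex, the calculation arrives at a barrier that comes to 28.2 kcal/mol in free energy (harmonic, 1 atm) above the complex of the two partners at ωB97M-V/def2-TZVP//B3LYP-D3(BJ)/def2-SVP in the gas phase. Where does the step end? Its two ends are separated by a reaction energy of -102.3 kcal/mol in free energy (harmonic, 1 atm) between the minima at the two ends of the path at ωB97M-V/def2-TZVP//B3LYP-D3(BJ)/def2-SVP in the gas phase.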